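How far along its path does the saddle point of this step lie, and where does that place the step among the others of its class?

At the reactant end of the path, before any bond has started to change, there are two separate molecules: the carbene `[F:5][C:4][F:7]` and the alkyne `CC[C:9]#[C:3]c1ccc(C#N)cc1`. At the other end stands the cyclopropene `CC[C:9]1=[C:3](c2ccc(C#N)cc2)[C@:4]1([F:5])[F:7]`. The step drawn here, read from left to right, is an addition of a singlet carbene to an alkyne (a cyclopropene forms).

Take the carbene on its own. Its carbon, C4, is bonded to F5 and F7 and to no other atom, so it carries two bonds as drawn, and both of them go to fluorine. In the alkyne, the triple bond lies between C9 and C3. C9 bears an ethyl group, joined through the methylene carbon of that group. C3 bears a benzene ring, and this ring carries a cyano group para to the position of C3. Neither alkyne carbon bears a hydrogen, and the two ends of the triple bond carry different groups. The cyano group is bonded to none of C3, C9 and C4.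

Now compare the two ends of the step. C4 has to become bonded to both alkyne carbons: C4-C9 forms, and C4-C3 forms in the same step. These are the two new bonds, and no bond is drawn as breaking. C9-C3 is a triple bond in the alkyne and a double bond in the cyclopropene.

The ring of the product holds three carbon atoms. Its members are C3, C4 and C9. C4 still bears F5 and F7, and it now has four single bonds, to F5, F7, C3 and C9. C9 has two bonded neighbours in the alkyne and three in the product, and the same count applies to C3. The ethyl group stays on C9, and the ring with its cyano group stays on C3, so each of these groups sits on the double bond of the product. F5 and F7 are drawn on C4 at both ends of the step.

Counted from the complex of the two partners, the energies are electronic, at B3LYP-D3(BJ)/def2-SVP in the gas phase; how far a bond has come is measured by the share made of its change in Wiberg bond order from end to end of the path. The step has a barrier of 7.3 kcal/mol and a reaction energy of -50.3 kcal/mol. The saddle point in numbers: C4-C9 2.49 Å (bond order 0.29) and C4-C3 2.02 Å (bond order 0.37). On the mean the two forming bonds have come 31% of their way at the saddle point; the 141 steps of its class computed alike show a median of 26%, eight of ten between 19% and 36%: this step lies inside that span. Cut in two at their median reaction energy, -64.2 kcal/mol, these steps part so: the more downhill half has its saddle points at a median of 25%, the other half at 31%: in this class the bonds have come less far at the saddle points of the more downhill steps; this step is of the less downhill half. Its class beside two others computed alike, in the order of their median reaction energies; each gives that median and the median of how far the bonds have come at the saddle points: this step's class, 141 steps: -64.2 kcal/mol, 26%; a 1,3-dipolar cycloaddition of a nitrone to an alkene, 399 steps: -20.2 kcal/mol, 39%; a cheletropic loss of sulfur dioxide from a 3-sulfolene to a diene, 495 steps: +1.0 kcal/mol, 54%. Within 10 points of the median of this step's class: there lie eight of ten or more of its steps, and so much a next step of the class has to allow for; less far the more downhill that next step is. At the more reliable ωB97M-V/def2-TZVP the median reaction energy for the cheletropic loss of sulfur dioxide from a 3-sulfolene to a diene would be about +14 kcal/mol in place of +1.0 kcal/mol.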